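At the reactant end of the path, before any bond has started to change, there is one molecule and nothing else. The step as drawn is `CN1[CH2:9][CH:4]=[C:1](Cc2ccccc2)[CH2:7]1>>Cn1[cH:9][cH:4][c:1](Cc2ccccc2)[cH:7]1.[H][H]`. The step drawn here, read from left to right, is a loss of dihydrogen from a five-membered ring (a 1,4-elimination across the ring).

The reactant, `CN1[CH2:9][CH:4]=[C:1](Cc2ccccc2)[CH2:7]1`, is built on a five-membered ring of one nitrogen and four carbons. Going round the ring from the nitrogen, the carbons are C9, C4, C1 and C7, and C7 is bonded back to the nitrogen. C9 and C7 are the two methylene carbons of the ring, each bonded to the nitrogen and each carrying two hydrogens. One hydrogen on each of them is named after its carbon: H9 stands on C9 and H7 stands on C7. C4 and C1 share the one double bond of the ring.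

The groups on this ring are easily listed. The nitrogen, between C9 and C7, carries a methyl group. C4 carries one hydrogen. C1 carries a benzyl group, whose methylene carbon links the ring to a phenyl ring. The two named hydrogens therefore stand in different surroundings: H7 is on a carbon next to C1, the alkene carbon with the benzyl group, while H9 is on a carbon next to C4, the alkene carbon with a hydrogen. No atom in the reactant or in either product carries a formal charge.

Now the bonds. Two bonds break, H9-C9 and C7-H7, and one new bond forms, H9-H7, which leaves as `[H][H]`. The ring keeps all five of its atoms. Within it, C9-C4 rises to a double bond, C1-C7 rises to a double bond, and C4-C1 drops to a single bond. The double bond of the reactant, drawn between C4 and C1, thus gives way to two double bonds on either side of that pair of atoms. The organic product is `Cn1[cH:9][cH:4][c:1](Cc2ccccc2)[cH:7]1`, a pyrrole with the methyl group on the nitrogen and the benzyl group on C1. C9 and C7 each keep one hydrogen there. These six changes of bond all belong to the same step, and the path joins the one reactant to the two products.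

At B3LYP-D3(BJ)/def2-SVP in the gas phase: electronic energies, counted from the minimum at the reactant end of the path; a bond's progress is the share made of its change in Wiberg bond order between the path's two ends. 46.2 kcal/mol up to the saddle point, +4.2 kcal/mol from end to end of the path. The saddle point in numbers: H9-H7 1.11 Å (bond order 0.40), H9-C9 1.51 Å (bond order 0.48) and C7-H7 1.49 Å (bond order 0.48). The 128 steps of its class, computed alike, have a median of 47% for how far the three forming and breaking bonds have come at the saddle point, and eight of ten lie between 45% and 55%; here it is 45% on the mean: this step lies at the lower edge of that span. Of these steps the half with a reaction energy of +10.1 kcal/mol or under has its saddle points at a median of 45%, the other half at 48%: in this class the bonds have come less far at the saddle points of the less uphill steps; this step is of the less uphill half. Beside two other classes computed alike, from the most downhill on, each with its median reaction energy and the median of how far the bonds have come at its saddle points: a 1,3-dipolar cycloaddition of a nitrile oxide to an alkyne, 118 steps: -76.2 kcal/mol, 18%; a six-electron ring closure of a dienylketene to a cyclohexa-2,4-dienone, 94 steps: -28.2 kcal/mol, 28%; this step's class, 128 steps: +10.1 kcal/mol, 47%.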